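`CC(C(C)C)=[C:2]=[O:3].CO[C:4](C)=[C:6]=O`

The bond C4-C2 forms and the bond C6-O3 forms; C4-C6 drops to a single bond and C2-O3 drops to a single bond. The four atoms involved come from two molecules, each of them a ketene with two cumulated double bonds. One partner is `CC(C(C)C)=[C:2]=[O:3]`. In this isopropyl ketene, C2 is the central carbon, double-bonded to O3 on one side and, on the other, to an unlabelled carbon that carries a methyl group and an isopropyl group. The other partner is `CO[C:4](C)=[C:6]=O`. The labels fall differently in this methoxy ketene: C4 is the substituted end, bearing a methoxy group and a methyl group, and C6 is the central carbon, double-bonded to C4 and to an unlabelled oxygen. The isopropyl ketene therefore reacts at its central carbon and its oxygen, and the methoxy ketene at both carbons of its carbon-carbon double bond. The whole change is drawn as `CC(C(C)C)=[C:2]=[O:3].CO[C:4](C)=[C:6]=O>>CO[C@@:4]1(C)/[C:2](=C(/C)C(C)C)[O:3][C:6]1=O`.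

The product is `CO[C@@:4]1(C)/[C:2](=C(/C)C(C)C)[O:3][C:6]1=O`. Its ring has four members, three carbons and one oxygen. Going round it, one meets C4, C2, O3 and C6, and C6 is bonded back to C4. The methoxy group and the methyl group of the methoxy ketene both stay on C4, whose four substituents are now these two groups, C2 and C6; the product is drawn with a defined configuration at this stereocentre. C2 stays double-bonded to its unlabelled carbon, so the methyl and isopropyl groups end up on an alkene carbon outside the ring. O3 is the ring oxygen, lying between C2 and C6. C6 keeps its unlabelled oxygen as a carbonyl group within the ring.

A card of this reaction's class is counted over 37 reactions that we have computed ourselves, each with a path that joins its two ends; each is, as drawn, a [2+2] cycloaddition of two ketenes to a 4-alkylidene beta-lactone (the diketene type); all of them pair two disubstituted ketenes. Energies are electronic energies at ωB97M-V/def2-TZVP//B3LYP-D3(BJ)/def2-SVP in the gas phase; a barrier counts from the separated molecules. From 12.7 kcal/mol to 23.3 kcal/mol run the middle eight tenths of the card's barriers; the median of all is 16.9 kcal/mol. Tried on its own members, each left out in turn, the median of the others misses the calculated barrier by 3.6 kcal/mol on the mean; 38% of these estimates lie within two kcal/mol. Left out in its turn, this reaction is given 17.0 kcal/mol. The calculation gives a barrier of 16.6 kcal/mol. That lies inside the span of the card's middle eight tenths. At 0.4 kcal/mol too high, the estimate's miss is smaller than the card's mean error of 3.6 kcal/mol. At the saddle point, C4-C2: between 1.76 Å and 2.11 Å in eight of ten of the card's reactions, 1.99 Å by the card's estimate, 2.15 Å in the calculation; C6-O3: between 2.18 Å and 2.48 Å in eight of ten of the card's reactions, 2.36 Å by the card's estimate, 2.18 Å in the calculation. The saddle point is early, judged by how far the bond changes have come.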